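The forecaster could see the structures, the bonds that change, the level and the medium. It could see no number of the calculation: no energy, no length, no bond order. I start from the same place, with the drawing. Here is the step: `CNC(=O)[C@H]1C[C@@H:9]2[CH:7]=[CH:8][C@H:4]1[N:1]=[N:3]2>>CNC(=O)[C@H]1C[CH:9]=[CH:7][CH:8]=[CH:4]1.[N:3]#[N:1]`

The step drawn here, read from left to right, is a retro-Diels-Alder loss of dinitrogen from the bridged adduct of an azine and an alkene or allene.

I read the reactant. The six-membered carbocycle carries the amide group on the carbon bonded to C4. A methylene joins that carbon to C9. C9 and C4 are the bridgeheads. Two bridges span them: the C8-C7 double bond on one side, the N3-N1 double bond on the other. That is the frame, and I commit to it.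

Now the product side. Two bonds break, C9-N3 and N1-C4. N3 and N1 leave as dinitrogen, so the N3-N1 double bond ends as a triple bond. C9-C7 rises to a double bond. C4-C8 rises to a double bond. C8-C7 drops to a single bond. What stays is a six-membered ring with two double bonds, joined through C8-C7.

Next, the forecaster's reasoning, one step at a time. The forecaster reasoned that six electrons would move in a cycle. It reasoned that the two breaking bonds should therefore stretch nearly equally. The forecaster expected an enormous driving force, since a weak azo bridge would give way to dinitrogen and a conjugated diene. The forecaster argued that so strongly exothermic a step should have a transition state resembling the reactant. The forecaster expected moderate stretching of both breaking bonds, and it guessed a length for C9-N3 and one for N1-C4. The forecaster concluded that the transition state should lie early on the path. The forecaster thought the weak azo bridge and the stabilised product side should ease the barrier, and it guessed one value for it.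

I leave that reasoning there and turn to the calculation, one question at a time. What happens to the breaking bonds? I start with C9-N3. The optimised structures have a C9-N3 distance of 1.51 Å at the reactant end of the path and a C9-N3 distance of 1.81 Å at the transition state. The forecast of 2.16 Å for C9-N3 is 0.35 Å longer than the calculated value.

The other breaking bond is N1-C4. Here the calculation has an N1-C4 distance of 1.52 Å at the reactant end of the path and an N1-C4 distance of 1.85 Å at the transition state. The forecast of 2.14 Å for N1-C4 is 0.29 Å longer than the calculated value. Side by side, C9-N3 at the transition state, 1.81 Å, is shorter than N1-C4, 1.85 Å.

What is the motion at the saddle point? It has a single imaginary frequency of 516i cm-1. I look at how that motion is shared. C9-N3 makes up 48% of the stretching of the two breaking bonds in the imaginary mode, and N1-C4 makes up 52% of the stretching of the two breaking bonds in the imaginary mode.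

Lengths alone will not take me further, so I want a second measure. By bond order is meant the Wiberg bond order in the IAO basis, by charge the IAO charge, at B3LYP-D3(BJ)/def2-SVP. The saddle point carries a C9-N3 bond order of 0.59 at the transition state and an N1-C4 bond order of 0.57. Now I compare each bond with its two ends. C9-N3 has made 37% of its change in bond order, and N1-C4 has made 39% of its change in bond order. The two breaking bonds have made 38% of their change in bond order on average.

Where on the path does the saddle point stand, then? The blind forecast that the transition state would be early holds: the transition state is early.

And how do the two breaking bonds relate to each other? N1-C4 and C9-N3 are about equally far along at the transition state. The molecule shows a synchronicity of 0.98 at the transition state. Along the path N1-C4 and C9-N3 change together. The path has a single stage.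

I still owe a look at the bonds that stay. The nitrogen pair has an N3-N1 bond order of 2.31 at the transition state. Around the ring I find a C9-C7 bond order of 1.25, a C4-C8 bond order of 1.26 and a C8-C7 bond order of 1.59.

That leaves the energy, and I need its convention in place. Unless something else is named, barriers are counted from the minimum at the reactant end of the path and given in electronic energy, in the gas phase, at ωB97M-V/def2-TZVP//B3LYP-D3(BJ)/def2-SVP. For the step as a whole, the calculation gives a reaction energy of -38.9 kcal/mol at ωB97M-V/def2-TZVP//B3LYP-D3(BJ)/def2-SVP in the gas phase, in electronic energy, between the minima at the two ends of the path. The climb to the saddle point comes out as a barrier of 11.4 kcal/mol at ωB97M-V/def2-TZVP//B3LYP-D3(BJ)/def2-SVP in the gas phase, in electronic energy, above the minimum at the reactant end of the path. The blind forecast of 22.0 kcal/mol for the barrier in electronic energy above the minimum at the reactant end of the path at ωB97M-V/def2-TZVP//B3LYP-D3(BJ)/def2-SVP in the gas phase lies 10.6 kcal/mol over the calculated value.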